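`C[N:2]([OH:6])[C@@H:4](C)[OH:3]`

A: Four bonds change. N2-O3 forms and C4-O6 forms; N2-O6 breaks and C4-O3 breaks. The two hydroxyl groups on the neighbouring atoms N2 and C4 trade places. Written out for the methyl member: `C[N:2]([OH:6])[C@@H:4](C)[OH:3]>>C[N:2]([OH:3])[C@H:4](C)[OH:6]`.

B: The reacting atoms at the transition state form a ring of four atoms, then. What is the second member?

A: The amino member, `C[C@@H](O)N(N)O`, set against `C[C@@H](O)N(C)O`. The carbon side is identical in the two drawings. The one group that varies is methyl or amino.

B: Where does that group sit?

A: Directly on N2, an atom that gives up one oxygen and takes on the other. Two questions are open. How high is each barrier? Which of the four bonds differs at the saddle point?

B: Conventions, please.

A: For the energies, the level is B3LYP-D3/TZVP in the gas phase and the energies are given in electronic energy, unless something else is named; a barrier is counted from the reactant as the data set optimised it on its own. The energies are the RGD1 data set's own, at B3LYP-D3/TZVP; the set assigned each saddle point to its reaction with a trained classifier and reports no path followed from any of them at a DFT level; bond orders and charges are ours, at B3LYP-D3(BJ)/def2-SVP on the data set's geometries.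

B: And the two barriers?

A: In the calculation, going from the methyl member to the amino member lowers the barrier in electronic energy at B3LYP-D3/TZVP in the gas phase (above the reactant as the data set optimised it on its own) by 12.8 kcal/mol, from 71.7 kcal/mol to 58.9 kcal/mol.

B: Do the two sides of the swap differ in energy?

A: The product is the reactant with its carbon centre inverted, and the reaction energy in electronic energy at B3LYP-D3/TZVP in the gas phase (between the molecules of the two sides, each as the data set optimised it on its own) for the methyl member, 0.0 kcal/mol, and that for the amino member, 0.0 kcal/mol, are about the same. On position, the transition state is central in both members.

B: Now the bonds. Define your measures.

A: Throughout, by bond order is meant the Wiberg bond order in the IAO basis, by charge the IAO charge, at B3LYP-D3(BJ)/def2-SVP on the data set's geometries.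

B: The varied group is on N2. I ask about the bond that N2 gives up.

A: For the breaking bond at nitrogen, the share of its change in bond order that N2-O6 has made at the transition state of the methyl member, 62%, is smaller than that at the transition state of the amino member, 77%.

B: And the new bond at N2?

A: For that one, the share of its change in bond order that N2-O3 has made at the transition state of the methyl member, 38%, is larger than that at the transition state of the amino member, 19%.

B: What about the carbon end?

A: For the forming bond there, the share of its change in bond order that C4-O6 has made at the transition state of the methyl member, 36%, and that at the transition state of the amino member, 39%, are about the same. For the breaking one, C4-O3 has made 62% of its change in bond order at the transition state of the methyl member, and C4-O3 has made 57% of its change in bond order at the transition state of the amino member.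

B: How do the two breaking bonds stand within each member?

A: In one, C4-O3 and N2-O6 are about equally far along at the transition state of the methyl member. In the other, at the transition state of the amino member, C4-O3 is less advanced than N2-O6.

B: Charges on the four ring atoms?

A: On nitrogen, the charge on N2 at the transition state of the methyl member, -0.04 e, is more negative than that at the transition state of the amino member, 0.02 e. On carbon, the charge on C4 at the transition state of the methyl member, 0.24 e, is more positive than that at the transition state of the amino member, 0.21 e.

B: And the two oxygens?

A: For the oxygen that N2 gives up, the charge on O6 at the transition state of the methyl member, -0.62 e, is more positive than that at the transition state of the amino member, -0.68 e. For the one that it takes on, the charge on O3 at the transition state of the methyl member, -0.63 e, is more positive than that at the transition state of the amino member, -0.70 e.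

B: Does the share made by N2-O6 go along with the barrier here?

A: In this pair the lower barrier in electronic energy at B3LYP-D3/TZVP in the gas phase goes with the larger share of its change in bond order that N2-O6 has made at the transition state.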